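`CC[C:6](C)=[N+:9]=[N-:4].C1COC(C[C:8]#[CH:3])O1`

Start with what sits on the reacting atoms. The diazo carbon C6 carries an ethyl group and a methyl group and has no hydrogen. N9 is bonded to C6, and N4 is the end of the diazo unit. In the alkyne, C3 is the end carbon and keeps its hydrogen. C8, the inner alkyne carbon, carries a methylene group, and that leads on to a ring of five atoms with two oxygens in it. Drawn in full, the step is `CC[C:6](C)=[N+:9]=[N-:4].C1COC(C[C:8]#[CH:3])O1>>CC[C@:6]1(C)[N:9]=[N:4][C:8](CC2OCCO2)=[CH:3]1`.

The step drawn here, read from left to right, is a 1,3-dipolar cycloaddition of a diazo compound to an alkyne.

Two bonds form, C6-C3 and N4-C8, and the new ring holds C6, N9, N4, C8 and C3. C6-N9 drops to a single bond, and C3-C8 drops from a triple to a double bond. The ethyl and methyl groups stay on C6, which ends up as a ring carbon.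

Anyone planning this reaction wants one figure for the climb, but one saddle point can be quoted several ways. Which figure is the plain starting point? What happens to it as each correction comes in? How far does the choice of standard state move it?

The setting, unless another is named: electronic energy, ωB97M-V/def2-TZVP//B3LYP-D3(BJ)/def2-SVP, the gas phase, with a barrier measured from the separated molecules.

The starting figure from the calculation is a barrier that comes to 11.6 kcal/mol in electronic energy above the separated molecules at ωB97M-V/def2-TZVP//B3LYP-D3(BJ)/def2-SVP in the gas phase. The next rung up the ladder is a barrier that comes to 12.7 kcal/mol in electronic energy with zero-point energy above the separated molecules at ωB97M-V/def2-TZVP//B3LYP-D3(BJ)/def2-SVP in the gas phase.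

The enthalpy of activation is the difference in enthalpy between the saddle point and the separated molecules, the heat needed to reach the pass with vibrations and thermal motion counted in.

On that rung stands a barrier that comes to 12.1 kcal/mol in enthalpy above the separated molecules at ωB97M-V/def2-TZVP//B3LYP-D3(BJ)/def2-SVP in the gas phase. Read at the level of the geometry, the barrier, counted from the separated molecules, moves by 0.5 kcal/mol when enthalpy takes the place of electronic energy at B3LYP-D3(BJ)/def2-SVP in the gas phase: the two values count as about the same.

Free energy comes next, with a barrier that comes to 26.1 kcal/mol in free energy (harmonic, 1 atm) above the separated molecules at ωB97M-V/def2-TZVP//B3LYP-D3(BJ)/def2-SVP in the gas phase. At the geometry level, the barrier, counted from the separated molecules, rises by 14.5 kcal/mol when free energy (harmonic, 1 atm) takes the place of electronic energy at B3LYP-D3(BJ)/def2-SVP in the gas phase.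

A separate treatment of the low modes brings a barrier that comes to 26.8 kcal/mol in free energy (low modes after Grimme, 1 atm) above the separated molecules at ωB97M-V/def2-TZVP//B3LYP-D3(BJ)/def2-SVP in the gas phase. A switch of standard state brings a barrier that comes to 24.2 kcal/mol in free energy (harmonic, 1 M) above the separated molecules at ωB97M-V/def2-TZVP//B3LYP-D3(BJ)/def2-SVP in the gas phase. With both switches in place, the calculation has a barrier that comes to 24.9 kcal/mol in free energy (low modes after Grimme, 1 M) above the separated molecules at ωB97M-V/def2-TZVP//B3LYP-D3(BJ)/def2-SVP in the gas phase.

Now for where the step leads, once the ring is closed.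

The path ends with a reaction energy that comes to -54.2 kcal/mol in electronic energy between the minima at the two ends of the path at ωB97M-V/def2-TZVP//B3LYP-D3(BJ)/def2-SVP in the gas phase.

The geometry level gives a reaction energy that comes to -48.3 kcal/mol in electronic energy between the minima at the two ends of the path at B3LYP-D3(BJ)/def2-SVP in the gas phase.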